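`N[C:6]1=[CH:1]C[C:8](=O)[NH:9]N1`

Notes to self on this ring contraction. Bonds to track: C8-C1 forms, N9-C6 forms, N9-C8 breaks, and C6-C1 drops to a single bond. The labelled reaction is `N[C:6]1=[CH:1]C[C:8](=O)[NH:9]N1>>N[C:6]1([CH:1]2C[C:8]2=O)N[NH:9]1`.

Reading the reactant `N[C:6]1=[CH:1]C[C:8](=O)[NH:9]N1`: a six-membered ring in which C6 carries the amino group and is double-bonded to C1. From C1 the ring goes on through a methylene carbon to the carbonyl carbon C8, then to N9, then to a second ring nitrogen that closes back onto C6. In the product `N[C:6]1([CH:1]2C[C:8]2=O)N[NH:9]1` that ring is gone. C1, the methylene carbon and C8 now make a three-membered carbon ring that keeps the carbonyl oxygen on C8. C6, N9 and the other nitrogen make a second three-membered ring, and C6 keeps its amino group. The link between the two small rings is C6-C1.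

So N9 changes partner, from C8 to C6, while C8 picks up C1. At the saddle point the reacting atoms C1, C6, N9 and C8 form a ring of four atoms.

Questions for later. How high is the climb to that saddle point? Where does the product end of the path lie in energy? How much does each number move when the level is changed on the same structures?

Convention for the energies: what follows is electronic energy at B3LYP-D3(BJ)/def2-SVP in the gas phase wherever nothing else is named, with each barrier counted from the minimum at the reactant end of the path.

For the climb the calculation gives this comparison: keeping the structures of the saddle point and of the minima on both sides as B3LYP-D3(BJ)/def2-SVP gave them, the barrier in electronic energy above the minimum at the reactant end of the path in the gas phase is 91.6 kcal/mol at B3LYP-D3(BJ)/def2-SVP, 91.6 kcal/mol at B3LYP/def2-SVP and 90.1 kcal/mol at ωB97M-V/def2-TZVP.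

Now the dispersion term, taken alone: at B3LYP-D3(BJ)/def2-SVP, in electronic energy, the D3(BJ) dispersion term moves the barrier, counted from the minimum at the reactant end of the path, by 0.1 kcal/mol, which counts as about the same.

Next the change of level: set against B3LYP-D3(BJ)/def2-SVP, ωB97M-V/def2-TZVP//B3LYP-D3(BJ)/def2-SVP lowers the barrier, counted from the minimum at the reactant end of the path, by 1.4 kcal/mol, both in electronic energy in the gas phase.

Now the product end. At the level of the geometries the calculation gives a reaction energy of 64.6 kcal/mol in electronic energy between the minima at the two ends of the path at B3LYP-D3(BJ)/def2-SVP in the gas phase.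

Leaving out the dispersion term, the calculation gives a reaction energy of 63.9 kcal/mol in electronic energy between the minima at the two ends of the path at B3LYP/def2-SVP//B3LYP-D3(BJ)/def2-SVP in the gas phase.

The remaining single point gives a reaction energy of 58.1 kcal/mol in electronic energy between the minima at the two ends of the path at ωB97M-V/def2-TZVP//B3LYP-D3(BJ)/def2-SVP in the gas phase.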